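`C[C:4](C)=[S+:7][O-:2].CC[C:5]#[CH:6]`

Two methyl groups sit on C4 of the sulfine `C[C:4](C)=[S+:7][O-:2]`, and an ethyl group sits on C5 of the alkyne `CC[C:5]#[CH:6]`, whose other end, C6, carries one hydrogen. On the product side stands one molecule, `CC[C:5]1=[CH:6][O:2][S:7][C:4]1(C)C`. As drawn, from left to right, this step is a 1,3-dipolar cycloaddition of a sulfine (a thiocarbonyl oxide) to an alkyne. In the sulfine, C4 is double-bonded to S7, and S7 is drawn with a positive formal charge, O2 with a negative one. In the alkyne, C5 and C6 share a triple bond. The sulfine brings three atoms to the new ring, C4, S7 and O2, and the alkyne brings two, C5 and C6. Two bonds form: C4-C5 joins the sulfine's carbon to the alkyne carbon with the ethyl group, and O2-C6 joins the sulfine's oxygen to the alkyne carbon with the hydrogen. C4-S7 drops to a single bond. C5-C6 drops to a double bond. The formal charges on S7 and O2 are gone from the product, a neutral ring of five atoms. For both reaction energies the reactant side's energy is taken off the product side's: a difference between the separate, relaxed molecules of the two sides; everything here is at B3LYP-D3(BJ)/def2-SVP in the gas phase, the geometries and harmonic frequencies too; throughout this class two molecules become one. In electronic energy the reaction energy is -56.9 kcal/mol, with zero-point energy -52.3 kcal/mol: this step's correction comes to +4.6 kcal/mol. The correction is a change in zero-point energy, the energy that every vibration keeps even at absolute zero: two molecules end as one, so free motion has turned into further vibrations, and the product side holds more zero-point energy. Leaving the class aside and counting all 22,029 computed steps in which two molecules become one, none larger than 28 non-hydrogen atoms, the corrections centre on a median of +4.5 kcal/mol, with four in five between +3.4 kcal/mol and +5.6 kcal/mol; so a step of no known class is estimated by its electronic reaction energy plus 4.5 kcal/mol, with 1.1 kcal/mol as the margin. That count is mostly of cycloadditions, though, and a whole class of any kind can lie outside its margin. +4.3 kcal/mol is the median correction of 679 counted steps of this one class; four in five of them lie from +3.8 kcal/mol to +4.8 kcal/mol; the step told here stands inside that range. For a further step of the class: add 4.3 kcal/mol to its electronic reaction energy to obtain the one with zero-point energy; margin 0.5 kcal/mol (how far that range reaches from its median); such a margin covers the correction alone and says nothing of how accurate either reaction energy is. Worked on this step, the rule by the count of molecules gives -52.4 kcal/mol; computed: -52.3 kcal/mol; 0.1 kcal/mol apart, inside the count's margin of 1.1 kcal/mol. The class's rule, worked likewise: -56.9 kcal/mol plus 4.3 kcal/mol gives -52.6 kcal/mol, 0.3 kcal/mol from the computed -52.3 kcal/mol, inside the class's margin of 0.5 kcal/mol; on this step the rule by the count of molecules is the closer of the two. The def2-SVP basis is too small for the bonds of oxidised sulfur. B3LYP-D3(BJ)/def2-SVP puts this step's electronic reaction energy too low: on the same geometries ωB97M-V/def2-TZVP gives -45.5 kcal/mol.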